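`C/[N:2]=[CH:6]/[C:3](F)=[N+:8]=[N-:1]>>C[n:2]1[cH:6][c:3](F)[n:8][n:1]1`

`C/[N:2]=[CH:6]/[C:3](C(F)(F)F)=[N+:8]=[N-:1]>>C[n:2]1[cH:6][c:3](C(F)(F)F)[n:8][n:1]1`

One class holds both reactions shown: taken from left to right as drawn, either one is a ring closure of an alpha-diazoimine to a 1,2,3-triazole.

The fluoro member carries a fluorine atom on C3, and the trifluoromethyl member carries a trifluoromethyl group on that same atom; that is the single change between the two structures. The left-hand side of each reaction is an open chain: a methyl group on N2, a double bond from N2 to C6, a single bond from C6 to C3, and a diazo unit running from C3 through N8 to N1, with a formal positive charge on N8 and a formal negative charge on N1. The right-hand side of each reaction is a five-membered ring of three nitrogens and two carbons, a triazole, and the formal charges are gone. In both members N2-N1 forms, joining the imine nitrogen to the outer diazo nitrogen and closing the ring. No atom leaves. N2-C6 and C3-N8 drop to single bonds, and C6-C3 rises to a double bond. On both sides the changed group stands on C3, an atom of C6-C3, and next to C6 and N8. From N2 and from N1, C3 stands two bonds away.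

Structures are not part of the comparison: reactants and products are the gas-phase ones in both media; the reaction energies compared are electronic ones, from the single level B3LYP-D3(BJ)/def2-SVP; both reaction energies are defined alike: the difference between the reactant and the product, each at its lowest located minimum, with the left-hand side subtracted; lower means further towards the negative; at 1.0 kcal/mol or less apart, two reaction energies are too close to call.

For the reaction energy in the gas phase the calculation returns -32.1 kcal/mol for the fluoro member and -23.7 kcal/mol for the trifluoromethyl member: the fluoro member is lower in reaction energy by 8.4 kcal/mol.

In a conductor-like polarizable continuum model of toluene the fluoro member shows a reaction energy of -34.7 kcal/mol, the trifluoromethyl member one of -26.5 kcal/mol; the difference comes to 8.2 kcal/mol, and the lower value belongs to the fluoro member.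

Subtracting the fluoro member's reaction energy from the trifluoromethyl member's gives the energy of a formal exchange: the trifluoromethyl member's reaction forwards, the fluoro member's backwards.

From the gas phase to the conductor-like model of toluene, -2.6 kcal/mol is the shift of the fluoro member's reaction energy and -2.8 kcal/mol that of the trifluoromethyl member's; the difference was +8.4 kcal/mol and becomes +8.2 kcal/mol: a change of 0.2 kcal/mol.

Within the class (31 counted pairs from 31 reactions), the median sizes are 2.3 kcal/mol for the shift of a reaction energy and 0.5 kcal/mol for the change of a difference; in eight pairs out of ten the change stays at 0.8 kcal/mol or less; a lower member can be named in the gas phase in 23 pairs: in the conductor-like model of toluene the same member is lower in 23, the other in none, and the call is too close in none; this pair is part of that count.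

Looking ahead to the next pair of this class, the difference in the gas phase serves as the estimate in the conductor-like model of toluene, to within 0.8 kcal/mol eight times out of ten; of the 23 ranked pairs the ranking survives in 23; for a single reaction energy the median shift is 2.3 kcal/mol, two times the difference's 0.5 kcal/mol or more; the 0.8 kcal/mol reflects how the differences scatter, not how accurate the continuum model is.

Held against that rule, this pair's difference changes by 0.2 kcal/mol, within the rule's 0.8 kcal/mol; and the fluoro member keeps the lower reaction energy from the gas phase to the conductor-like model of toluene.

How often such an estimate holds was counted on some computed cases of the class; for further cases it may hold less often.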